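How large is the gap between two calculations of this step's barrier, and what allowance does it give for a next step of the same kind? In `[H]/[C-:2]=[N+:6](\N)[C:7](=C)N=C>>C=N[C:7](=C)/[CH:2]=[N:6]/N`, C2 bears one hydrogen and a formal negative charge, N6 bears an amino group and a formal positive charge, and C7 bears a methylene end and the nitrogen of an imine group that ends in a second methylene end. This step is classed by the bonds that change in it: a carbon-carbon bond forms and a carbon-nitrogen bond breaks; the other members are steps that start from one molecule, taken from a public data set and computed anew, that share this pattern. In the steps of one class the same bonds change and the same ones share an atom; the members have at most 10 non-hydrogen atoms. The reactant is an open chain of seven non-hydrogen atoms, with a double bond from C2 to N6 and a single bond from N6 to C7. C2 and C7 are two atoms that share the neighbour N6 and have no bond to each other. The two bonds that change meet at C7: C7-N6 breaks and C7-C2 forms, so C7 passes with its methylene end and its imine group from N6 to C2. The product is a neutral open chain: C2 now bears C7 and its hydrogen, and N6, bound to C2 by the double bond, bears the amino group as its one further neighbour. Barriers from the minimum at the reactant end of the path, in electronic energy, in the gas phase, on geometries optimised at B3LYP-D3(BJ)/def2-SVP. From M06-2X/def2-TZVP to ωB97M-V/def2-TZVP this step's barrier goes from 44.0 kcal/mol to 44.9 kcal/mol: by +0.9 kcal/mol. Its class, 155 steps computed alike, has a median of -0.4 kcal/mol for that change, with eight of ten from -1.3 kcal/mol to +1.2 kcal/mol: this step lies inside that span. The class's median move is small, -0.4 kcal/mol, so it is the allowance that counts; for a next step of this class computed alike, add the class's median to its barrier at M06-2X/def2-TZVP and allow 1.6 kcal/mol either way for the barrier at ωB97M-V/def2-TZVP: in the class itself that held for eight of ten or more of the steps. Taken as it is, this step's barrier at M06-2X/def2-TZVP misses the one at ωB97M-V/def2-TZVP by 0.9 kcal/mol; adding the median gives 43.6 kcal/mol and leaves 1.3 kcal/mol: within the allowance; for this one step adding the median widens the miss. This step is itself among the 155 steps counted.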